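I start with what the forecaster had. It saw the structures, the bonds that change, the level and the medium. It saw no number of the calculation. I take the same seat and look at the step as drawn: `CS[C:8]([O:5][CH2:1][C:2](C)=[CH2:7])=[S:9]>>CS[C:8](=[O:5])[S:9][CH2:7][C:2](C)=[CH2:1]`.

As drawn, from left to right, this step is a concerted [3,3] rearrangement of an O-allylic thiono compound to the S-allylic thiolo compound.

What can I read off? O5 stands between C1 and C8. C8 carries S9 by a double bond and also bears a methylthio group. C1 is a methylene joined to C2. C2 bears a methyl group and a double bond to the methylene C7. On the other side of the arrow, S9 is bound to C7 and C8, O5 is doubly bound to C8, and C2 is doubly bound to C1.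

Now I commit to the bond changes. S9-C7 forms. O5-C1 breaks. C8-O5 rises to a double bond, and S9-C8 drops to a single bond. C1-C2 rises to a double bond, and C2-C7 drops to a single bond. The reacting atoms O5, C1, C2, C7, S9 and C8 make a ring of six atoms.

Next, the forecaster's reasoning. The forecaster reasoned that a carbon-oxygen double bond replacing a carbon-sulfur double bond would supply a large driving force. The forecaster concluded that the transition state should be early. O5-C1 should then be only modestly stretched, and S9-C7 should still be long. The forecaster thought that sulfur was a large, soft, polarizable terminus. The forecaster assumed that the carbon-oxygen single bond was weak because the oxygen lone pair was tied up with the thiocarbonyl. Both effects should make the barrier smaller than in an all-carbon rearrangement.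

Now the calculation, one question at a time. I begin with the breaking bond. The computed path starts at an O5-C1 distance of 1.44 Å at the reactant end of the path and passes through an O5-C1 distance of 1.93 Å at the transition state. The forecast of 2.05 Å for O5-C1 was 0.12 Å too long, which counts as a hit.

Next, the forming bond. The path ends at an S9-C7 distance of 1.85 Å at the product end of the path and passes on its way through an S9-C7 distance of 2.62 Å at the transition state. The forecast of 2.60 Å for S9-C7 was 0.02 Å too short, which counts as a hit.

I note the shape and move on. At the transition state the ring is a chair.

How far have the bonds come? The bond orders are of Wiberg's kind, in the IAO basis and the charges are IAO charges, at B3LYP-D3(BJ)/def2-SVP. For the two bonds that form and break, the transition state has an S9-C7 bond order of 0.28 at the transition state and an O5-C1 bond order of 0.40. S9-C7 stands at 29% of its change in bond order. O5-C1 stands at 56% of its change in bond order. The two forming and breaking bonds have made 42% of their change in bond order on average. The calculation adds a synchronicity of 0.68 at the transition state. On the look of the transition state, the blind forecast that the transition state would be early does not hold: this is a central transition state.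

I want the sequence too. Along the path S9-C7 lags behind O5-C1. The path has a single stage.

What about the rest of the ring? Around C8 the structure holds a C8-O5 bond order of 1.42 at the transition state and an S9-C8 bond order of 1.39. Around C2 it holds a C1-C2 bond order of 1.34 and a C2-C7 bond order of 1.55.

Then charge, atom by atom. O5 carries -0.29 e on O5 at the reactant end of the path, then -0.40 e on O5 at the transition state. S9 carries -0.16 e on S9 at the reactant end of the path, then -0.16 e on S9 at the transition state. C7 carries -0.29 e on C7 at the reactant end of the path, then -0.20 e on C7 at the transition state.

That leaves the energies. What follows is electronic energy at ωB97M-V/def2-TZVP on geometries from B3LYP-D3(BJ)/def2-SVP in the gas phase wherever nothing else is named, with each barrier counted from the reactant at its lowest located minimum. Between the two sides of the step stands a -15.7 kcal/mol reaction energy in electronic energy between the separate, relaxed molecules of the two sides at ωB97M-V/def2-TZVP//B3LYP-D3(BJ)/def2-SVP in the gas phase.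

One question remains: how high is the climb? For the climb to the transition state the calculation has a barrier in electronic energy above the reactant at its lowest located minimum at ωB97M-V/def2-TZVP//B3LYP-D3(BJ)/def2-SVP in the gas phase that comes to 29.5 kcal/mol. The blind forecast of 27.0 kcal/mol for the barrier in electronic energy above the reactant at its lowest located minimum at ωB97M-V/def2-TZVP//B3LYP-D3(BJ)/def2-SVP in the gas phase was 2.5 kcal/mol too low.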